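Look at the drawn structures before anything else. In `c1ccc([CH:4]=[N+:5]=[N-:6])cc1`, C4 carries a phenyl ring and one hydrogen, and its neighbour N5 leads on to the terminal N6. In `c1cc([C:3]#[CH:1])ccn1`, C3 of the triple bond carries a pyridine ring, joined through the carbon opposite the ring nitrogen, while C1 carries only its hydrogen. What do you get when these two meet? The step as drawn is `c1ccc([CH:4]=[N+:5]=[N-:6])cc1.c1cc([C:3]#[CH:1])ccn1>>c1ccc([C@@H:4]2[N:5]=[N:6][CH:1]=[C:3]2c2ccncc2)cc1`.

As drawn, from left to right, this step is a 1,3-dipolar cycloaddition of a diazo compound to an alkyne.

Which bonds must you account for? Two bonds form, C4-C3 and N6-C1, and they close a ring of five atoms. C4-N5 drops to a single bond, and C1-C3 drops from a triple to a double bond. In the product, C4 still has its phenyl ring and hydrogen, and C3 still has its pyridine ring.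

The saddle point and the minima on both sides were optimised at B3LYP-D3(BJ)/def2-SVP, and each of the other levels below is a single point on those geometries. Two questions are open for you. How high is the barrier, and how far does the number differ from level to level?

Unless something else is named, barriers are counted from the separated molecules and given in electronic energy, in the gas phase, at B3LYP-D3(BJ)/def2-SVP. On this footing, the calculation gives a barrier that comes to 9.9 kcal/mol in electronic energy above the separated molecules at B3LYP-D3(BJ)/def2-SVP in the gas phase. For the whole step, you have a reaction energy that comes to -50.2 kcal/mol in electronic energy between the separate, relaxed molecules of the two sides at B3LYP-D3(BJ)/def2-SVP in the gas phase.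

Now leave the geometries alone and change the level, one functional after another. Your next number is a barrier that comes to 19.3 kcal/mol in electronic energy above the separated molecules at B3LYP/6-31G(d)//B3LYP-D3(BJ)/def2-SVP in the gas phase. The same single points yield a reaction energy that comes to -45.7 kcal/mol in electronic energy between the separate, relaxed molecules of the two sides at B3LYP/6-31G(d)//B3LYP-D3(BJ)/def2-SVP in the gas phase. What is the shift? With B3LYP-D3(BJ)/def2-SVP as the reference, B3LYP/6-31G(d)//B3LYP-D3(BJ)/def2-SVP gives a barrier, counted from the separated molecules, that is 9.4 kcal/mol higher, in electronic energy in the gas phase.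

Keep that basis set and turn to another functional. Here the computed result is a barrier that comes to 12.7 kcal/mol in electronic energy above the separated molecules at M06-2X/6-31G(d)//B3LYP-D3(BJ)/def2-SVP in the gas phase. For the whole step, this comes with a reaction energy that comes to -55.3 kcal/mol in electronic energy between the separate, relaxed molecules of the two sides at M06-2X/6-31G(d)//B3LYP-D3(BJ)/def2-SVP in the gas phase. With B3LYP-D3(BJ)/def2-SVP as the reference, M06-2X/6-31G(d)//B3LYP-D3(BJ)/def2-SVP gives a barrier, counted from the separated molecules, that is 2.8 kcal/mol higher, in electronic energy in the gas phase.

Stay with that functional and change the basis set. What do you find now? You find a barrier that comes to 16.2 kcal/mol in electronic energy above the separated molecules at M06-2X/def2-TZVP//B3LYP-D3(BJ)/def2-SVP in the gas phase. Alongside it stands a reaction energy that comes to -47.4 kcal/mol in electronic energy between the separate, relaxed molecules of the two sides at M06-2X/def2-TZVP//B3LYP-D3(BJ)/def2-SVP in the gas phase. With B3LYP-D3(BJ)/def2-SVP as the reference, M06-2X/def2-TZVP//B3LYP-D3(BJ)/def2-SVP gives a barrier, counted from the separated molecules, that is 6.3 kcal/mol higher, in electronic energy in the gas phase.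

Two levels remain, both on that last basis set. Take the first of them: the calculation arrives at a barrier that comes to 11.2 kcal/mol in electronic energy above the separated molecules at PBE0-D3(BJ)/def2-TZVP//B3LYP-D3(BJ)/def2-SVP in the gas phase. Its counterpart for the whole step is a reaction energy that comes to -55.4 kcal/mol in electronic energy between the separate, relaxed molecules of the two sides at PBE0-D3(BJ)/def2-TZVP//B3LYP-D3(BJ)/def2-SVP in the gas phase. With B3LYP-D3(BJ)/def2-SVP as the reference, PBE0-D3(BJ)/def2-TZVP//B3LYP-D3(BJ)/def2-SVP gives a barrier, counted from the separated molecules, that is 1.3 kcal/mol higher, in electronic energy in the gas phase.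

And the last one? Here you read a barrier that comes to 13.7 kcal/mol in electronic energy above the separated molecules at ωB97M-V/def2-TZVP//B3LYP-D3(BJ)/def2-SVP in the gas phase. The same level yields a reaction energy that comes to -53.4 kcal/mol in electronic energy between the separate, relaxed molecules of the two sides at ωB97M-V/def2-TZVP//B3LYP-D3(BJ)/def2-SVP in the gas phase. With B3LYP-D3(BJ)/def2-SVP as the reference, ωB97M-V/def2-TZVP//B3LYP-D3(BJ)/def2-SVP gives a barrier, counted from the separated molecules, that is 3.8 kcal/mol higher, in electronic energy in the gas phase.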